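What sits on the reacting atoms? One reactant, `C=[N:3][CH:6]=C`, carries a nitrogen, N3, between a vinyl group and a methylene group. The other, `N[C:2](N)=[CH2:4]`, has a carbon-carbon double bond, C2-C4, with two amino groups on C2 and two hydrogens on C4.

Which bonds change in channel 1? The reaction is `C=[N:3][CH:6]=C.N[C:2](N)=[CH2:4]>>C=[N:3][C:2](N)(N)[CH2:4][CH:6]=C`. C4-C6 forms and C2-N3 forms, while C6-N3 breaks. The double bond C2-C4 drops to a single bond. The vinyl carbon C6 is bonded to N3 in the reactant and to C4 in the product. The reacting atoms make a ring of four at the saddle point.

Which bonds change in channel 2? The reaction is `C=C[N:3]=[CH2:10].N[C:2](=[CH2:4])[NH2:8]>>[H]/[N:8]=[C:2](/N)[CH2:4][N:3](C=C)[CH3:10]`. H8-C10 forms and C4-N3 forms, while N8-H8 breaks. C2-N8 rises to a double bond, and both C2-C4 and C10-N3 drop to single bonds. The hydrogen H8 sits on an amino nitrogen in the reactant and on a methyl group in the product. Here the reacting atoms make a ring of six.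

What would one expect from the structures alone? The forecaster reasoned that a four-centre swap of bonds would force poor orbital overlap and an awkward geometry. It reasoned that the two amino groups on the double bond could not relieve that penalty. The forecaster pictured the other channel as an ene-type transfer through a six-centre ring, which it expected to be comparatively unstrained in shape. The forecaster thought that the second amino group would support the developing amidine unit. It also judged that the polarity would be poorly matched, because the nucleophilic carbon would bond to the imine nitrogen and not to its carbon. The forecaster expected that the six-centre channel would have the clearly lower barrier.

What does the saddle point of channel 1 look like? The calculation gives lengths of 1.97 Å for C4-C6 and 1.62 Å for C2-N3 and 1.49 Å for C6-N3 at the transition state of channel 1. On the two bonds to nitrogen: C2-N3 at the transition state of channel 1, 1.62 Å, is longer than C6-N3, 1.49 Å.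

How far has each bond of channel 1 changed there? For what follows, bond orders are Wiberg bond orders in the IAO basis, at B3LYP-D3(BJ)/def2-SVP on the data set's geometries. By that measure C2-N3 has made 74% of its change in bond order at the transition state of channel 1, C4-C6 has made 47% of its change in bond order, and C6-N3 has made 19% of its change in bond order. On the two forming bonds: C2-N3 is further along than C4-C6 at the transition state of channel 1. On the breaking bond: at the transition state of channel 1, C6-N3 is less advanced than C4-C6.

What does the saddle point of channel 2 look like? The calculation gives lengths of 1.42 Å for H8-C10 and 2.03 Å for C4-N3 and 1.27 Å for N8-H8 at the transition state of channel 2. On the shares of change: H8-C10 has made 45% of its change in bond order, C4-N3 has made 47% of its change in bond order, and N8-H8 has made 47% of its change in bond order. On the two forming bonds: C4-N3 and H8-C10 are about equally far along at the transition state of channel 2.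

Where does each saddle point stand between its two sides? The calculation finds that the transition state is central in both channels.

How high are the barriers? A convention comes before the energies: unless something else is named, an energy here is an electronic energy at B3LYP-D3/TZVP in the gas phase, and a barrier is counted from the separate reactants, each as the data set optimised it on its own. The energies are the RGD1 data set's own, at B3LYP-D3/TZVP; the set assigned each saddle point to its reaction with a trained classifier and reports no path followed from any of them at a DFT level; bond orders and charges are ours, at B3LYP-D3(BJ)/def2-SVP on the data set's geometries. On the two barriers: the blind forecast that channel 2 would have the lower barrier holds: the barrier in electronic energy at B3LYP-D3/TZVP in the gas phase (above the separate reactants, each as the data set optimised it on its own) on channel 2, 38.1 kcal/mol, is lower than that on channel 1, 56.6 kcal/mol.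

How wide is the gap? According to the calculation, the barrier in electronic energy at B3LYP-D3/TZVP in the gas phase (above the separate reactants, each as the data set optimised it on its own) of channel 2 lies 18.5 kcal/mol below that of channel 1. On that gap: the blind forecast of 20.0 kcal/mol for the gap by which channel 2 would lie below the other, both barriers taken in electronic energy at B3LYP-D3/TZVP in the gas phase (above the separate reactants, each as the data set optimised it on its own), came out 1.5 kcal/mol too large, which counts as a hit.

What do the product sides add? The calculation finds that the reaction energy in electronic energy at B3LYP-D3/TZVP in the gas phase (between the molecules of the two sides, each as the data set optimised it on its own) on channel 2, -24.7 kcal/mol, is lower than that on channel 1, -11.3 kcal/mol.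

What can be said of the outcome? No winner is named among these channels: the data set holds further channels from this reactant that are not told here.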